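How high is the barrier for `C[c:6]1o[cH:3][c:1](O)[c:4]1C>>C[C@:6]12O[C@H:3]1[C:1](O)=[C:4]2C`, and what do I allow for on a next step of the same kind?

Start with the bonds: C6-C3 has to be made, no bond has to be broken outright, and C1-C3, C6-C4 and C1-C4 change their order. A class means here the same pattern of bonds that form, break or change their order, between the same elements; its members are steps of two public data sets, computed anew.

Now look at the reactant. It is a furan, a five-membered ring of one oxygen and the four carbons C6, C4, C1 and C3, taken in that order around the ring from the oxygen. C6 carries a methyl group and C4 a second methyl group. C1 carries a hydroxy group, and C3 carries a hydrogen. Both C6 and C3 are bonded to the ring oxygen, which means that these two carbons are linked through that oxygen alone. Drawn with alternating bonds, the ring has its double bonds at C6-C4 and C1-C3, with C1-C4 as the single bond that joins them.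

In the step, C6-C3 forms. C6-C4 drops to a single bond, C1-C3 drops to a single bond, and C1-C4 rises to a double bond. The oxygen keeps its bonds to C6 and C3. No atom leaves, and the product is an isomer of the reactant.

The product is bicyclic, and C6-C3 is the edge its two new rings share: a three-membered epoxide ring of C6, C3 and the oxygen, and a four-membered cyclobutene ring of C6, C3, C1 and C4. C6 and C3 are now drawn as stereocentres, C6 bearing the methyl group and C3 the hydrogen, while C1 and C4 hold the hydroxy and methyl groups on the new double bond.

Electronic energies in the gas phase, barriers from the minimum at the reactant end of the path; both levels on geometries from B3LYP-D3(BJ)/def2-SVP. At M06-2X/def2-TZVP this step's barrier is 97.2 kcal/mol, at ωB97M-V/def2-TZVP 95.1 kcal/mol: a move by -2.1 kcal/mol. Eight of ten of the 59 steps of its class computed alike show a move between -2.1 kcal/mol and -0.6 kcal/mol, with a median of -1.2 kcal/mol: this step lies at the lower edge of that span. Add the class's median to a barrier at M06-2X/def2-TZVP: in eight of ten or more of these steps the sum lay within 0.9 kcal/mol of the barrier at ωB97M-V/def2-TZVP; on a next step of the class allow for as much. For this step the sum is 96.0 kcal/mol and the barrier at ωB97M-V/def2-TZVP 95.1 kcal/mol: 0.9 kcal/mol apart, within the allowance; without the median added the miss is 2.1 kcal/mol; this step is one of the 59 steps counted.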